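Shown `[CH2:4]([Br:9])CCC[N:1](Cc1ccccc1)[C@@H](CO)C(N1CCCC1)=O>>C1CN(CC1)C([C@H](CO)[N+:1]1([CH2:4]CCC1)Cc1ccccc1)=O.[Br-:9]`, the forecaster thought that a neutral molecule would become a charge-separated ion pair. The drawing shows a cyclisation in which an amine drives out bromide from its own chain. In the reactant, N1 carries a benzyl group, the carbon next to the amide and the chain that ends in C4 and Br9. The new ring of the product has five members, with a positively charged nitrogen in it, and bromide stands apart as `[Br-:9]`. Two bonds change: N1-C4 forms and C4-Br9 breaks.

The forecaster reasoned that only the molecule itself could stabilise that separation of charge. That should make the transition state late, with much of the charge developed. Although a five-membered ring closure of this kind readily allows a nearly straight backside attack, the forecaster mistakenly judged that the short chain would keep N1, C4 and Br9 from lining up, which should raise the barrier. It argued that the groups on N1 and the neighbouring amide carbonyl would raise it further. Against that, the hydroxyl group and the polar amide might help hold the departing bromide. Bromide should also be a good leaving group. The forecaster concluded that one barrier figure should come from weighing these effects against each other. A late transition state should stretch the carbon-bromine bond far beyond its normal length. It reasoned that the new N1-C4 bond should be fairly advanced but longer than a normal ammonium bond.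

The neural network potential OrbMol v2 supplied the energies and geometries. Counting starts at the minimum on the reactant side, with gas-phase free energy (low modes after Grimme, 298 K, 1 atm), except where stated. Ring closure costs a 25.7 kcal/mol barrier. The blind guess of 26.0 kcal/mol for the barrier lies 0.3 kcal/mol over the calculated value. For the step as a whole, the computation shows a reaction energy of 0.8 kcal/mol, between the path's two minima, the products lying together as an ion pair. One starting conformer underlies the barrier.

Now the two bonds at the saddle point. GFN2-xTB gave the Wiberg bond orders. The saddle point carries an N1-C4 bond order of 0.32 at the transition state beside a C4-Br9 bond order of 0.56. The forecaster expected a late transition state, but these bond orders put the saddle point earlier. Two lengths frame that structure: a C4-Br9 distance of 1.95 Å at the reactant end of the path and an N1-C4 distance of 1.53 Å at the end of the path. The computed saddle point has C4-Br9 at 2.47 Å at the saddle point. The forecast of 2.60 Å for C4-Br9 is 0.13 Å longer than the calculated value. For the new bond, the same structure has N1-C4 measuring 2.05 Å in the transition state. The forecast of 2.05 Å for N1-C4 is exactly the calculated value. The potential stands in for ωB97M-V with def2-TZVPD. The uphill reaction energy belongs to the gas phase. A polar solvent stabilises the ammonium and bromide ions, and there such a ring closure runs downhill.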